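`CC[S+:3]([CH2:9][CH3:1])[CH-:7]C#N>>[CH2:1]=[CH2:9].CC[S:3][CH2:7]C#N`

`CC[S+:3]([CH-:7]C)[CH2:9][CH3:1]>>CC[S:3][CH2:7]C.[CH2:9]=[CH2:1]`

Each of the two reactions drawn here, read from left to right, is an alpha',beta elimination of a free sulfonium ylide over five centres, the ylide carbon taking the beta hydrogen, giving an alkene and a sulfide.

Same in both: a sulfonium ylide, with a positive formal charge on S3 and a negative one on C7, the carbon bonded to it. S3 also carries two ethyl groups. One of them reacts: C9 is its carbon on sulfur, C1 its methyl end, and H1 sits on C1. The other ethyl group is a spectator and is drawn unchanged in the product. Bond changes, shared by both reactions: H1-C7 forms, H1-C1 breaks, C9-S3 breaks, and C1-C9 rises to a double bond. The one difference is the group on C7: the cyano member has a cyano group there, the methyl member a methyl group. That group stands directly on an atom that gains a bond, and C7 is bonded to S3. Products: C1 and C9 end up as ethene in both. The sulfur part ends up as a neutral sulfide, ethyl cyanomethyl sulfide from the cyano member and diethyl sulfide from the methyl member.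

No structure is optimised anew for either level: the geometries are those of B3LYP-D3(BJ)/def2-SVP; electronic energy and the gas phase apply to every barrier here; gaps of 1.0 kcal/mol or less are left uncalled; a barrier means, for both members, the height above the reactant at its lowest located minimum.

At B3LYP-D3(BJ)/def2-SVP the barrier is 19.4 kcal/mol for the cyano member and 10.3 kcal/mol for the methyl member; the methyl member's is the lower by 9.1 kcal/mol.

The barriers at ωB97M-V/def2-TZVP are 29.6 kcal/mol for the cyano member and 19.0 kcal/mol for the methyl member; the gap is 10.6 kcal/mol, and the lower barrier is the methyl member's.

With the change of level the cyano member's barrier moves by +10.2 kcal/mol and the methyl member's by +8.7 kcal/mol; the gap, the methyl member's barrier less the cyano member's, goes from -9.1 kcal/mol to -10.6 kcal/mol: a move of 1.5 kcal/mol.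

With 40 pairs of 33 reactions of this class counted, the same change of level moves a barrier by 9.7 kcal/mol in the median and a pair's gap by 0.8 kcal/mol, sizes without sign; eight of ten gaps move by 1.2 kcal/mol or less; 24 of the pairs have a gap that is called at B3LYP-D3(BJ)/def2-SVP: at ωB97M-V/def2-TZVP the order is kept in 21 of these, turned round in none and too close to call in 3; this pair is one of those counted.

If a further pair of this class is in question, the gap at B3LYP-D3(BJ)/def2-SVP carries over to ωB97M-V/def2-TZVP as it is, within 1.2 kcal/mol in eight cases of ten; against a gap's 0.8 kcal/mol, a barrier's own median move is 9.7 kcal/mol: twice as much or more; the 1.2 kcal/mol comes from the spread of the gaps' moves and says nothing of the error of either level.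

This pair's gap moves by 1.5 kcal/mol, beyond the allowance of 1.2 kcal/mol; the order of the two holds, with the methyl member the lower at B3LYP-D3(BJ)/def2-SVP as at ωB97M-V/def2-TZVP.

How often such an estimate holds was counted on some computed cases of the class; for further cases it may hold less often.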